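`C[C:6]#[N+:5][CH2-:2].C[C:7]#[C:3]C1CCCC1`

Methyl groups sit on C6 and C7, a cyclopentyl group sits on C3, and C2 is a methylene end in `C[C:6]#[N+:5][CH2-:2].C[C:7]#[C:3]C1CCCC1>>C[C:6]1=[N:5][CH2:2][C:7](C)=[C:3]1C1CCCC1`. The step drawn here, read from left to right, is a 1,3-dipolar cycloaddition of a nitrile ylide to an alkyne. In the nitrile ylide `C[C:6]#[N+:5][CH2-:2]`, C2 carries two hydrogens and the formal negative charge, N5 carries the formal positive charge, and C6 is joined to N5 by a triple bond as drawn. In the alkyne `C[C:7]#[C:3]C1CCCC1`, C3 and C7 are the two ends of the carbon-carbon triple bond, and each bears one substituent. Two bonds form: C6-C3 joins one end of the ylide to the cyclopentyl-bearing alkyne carbon, and C2-C7 joins the methylene end to the methyl-bearing alkyne carbon. The product `C[C:6]1=[N:5][CH2:2][C:7](C)=[C:3]1C1CCCC1` contains a new five-membered ring and carries no formal charges. In it, C3-C7 is a double bond, C6 has a double bond to N5, and C2 links N5 to C7. The geometries come from B3LYP-D3(BJ)/def2-SVP; the barriers, electronic energies in the gas phase, count from the separated molecules. At B3LYP-D3(BJ)/def2-SVP this step's barrier is 8.0 kcal/mol, at ωB97M-V/def2-TZVP 10.6 kcal/mol: a move by +2.6 kcal/mol. For that change the class's median is +2.8 kcal/mol over 143 steps computed alike; eight of ten lie between +2.2 kcal/mol and +3.5 kcal/mol; this step lies inside that span. For a next step computed alike expect the barrier at ωB97M-V/def2-TZVP within 0.7 kcal/mol of its barrier at B3LYP-D3(BJ)/def2-SVP plus the class's median: it held in eight of ten or more of these steps. Left as it stands, this step's 8.0 kcal/mol at B3LYP-D3(BJ)/def2-SVP lies 2.6 kcal/mol from its barrier at ωB97M-V/def2-TZVP; once the median is added the distance is 0.2 kcal/mol (the sum: 10.8 kcal/mol): within the allowance. This step is itself among the 143 steps counted.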